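Which groups sit on the reacting atoms? In the dipole `O=C1CC[N+:2](=[CH2:3])[N-:8]1`, C3 is a methylene end, double-bonded to N2, which carries the positive charge. N8 carries the negative charge and stands next to the ring carbonyl group. The partner of the formyl member is `C/[CH:4]=[CH:7]/C=O`: C4 bears a methyl group and C7 bears the formyl group. The partner of the methyl member is `C/[CH:7]=[CH:4]/C`, with a methyl group on C7 in place of the formyl group. The one change sits directly on an atom that gains a bond.

Which bonds must form? The drawn reaction of the formyl member settles that: `O=C1CC[N+:2](=[CH2:3])[N-:8]1.C/[CH:4]=[CH:7]/C=O>>C[C@@H:4]1[N:8]2C(=O)CC[N:2]2[CH2:3][C@H:7]1C=O`. C3-C7 forms and N8-C4 forms, and the same two bonds form in the methyl member.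

What should the change do to the barrier? The forecaster reasoned that the formyl group would lower the unoccupied orbital of the alkene and polarise it. The forecaster argued that nucleophilic N8 on C4 and electrophilic C3 on C7 would be a complementary pairing. The forecaster expected the methyl partner to interact poorly with the dipole and to offer no such polarisation. The forecaster expected the formyl member to have the lower barrier and guessed a definite size for the gap.

Unless something else is named, barriers are counted from the separated molecules and given in electronic energy, in the gas phase, at ωB97M-V/def2-TZVP//B3LYP-D3(BJ)/def2-SVP. On the direction of the effect, the blind forecast that the formyl member would have the lower barrier holds: the barrier in electronic energy above the separated molecules at ωB97M-V/def2-TZVP//B3LYP-D3(BJ)/def2-SVP in the gas phase for the methyl member, 11.1 kcal/mol, is higher than that for the formyl member, 2.8 kcal/mol. The blind forecast of 6.0 kcal/mol for the gap by which the formyl member would lie below the other, both barriers taken in electronic energy above the separated molecules at ωB97M-V/def2-TZVP//B3LYP-D3(BJ)/def2-SVP in the gas phase, came out 2.3 kcal/mol too small. In the calculation, the barrier in electronic energy above the separated molecules at ωB97M-V/def2-TZVP//B3LYP-D3(BJ)/def2-SVP in the gas phase of the formyl member lies 8.3 kcal/mol below that of the methyl member.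

What do the two transition states look like? The formyl group stands on C7. The bond to look at next is C3-C7. C3-C7 at the transition state of the methyl member, 2.15 Å, is shorter than that bond at the transition state of the formyl member, 2.32 Å. The other new bond reaches C4, the neighbour of C7. N8-C4 at the transition state of the methyl member, 2.29 Å, is longer than that bond at the transition state of the formyl member, 1.97 Å.

How far has each bond come? By bond order is meant the Wiberg bond order in the IAO basis, at B3LYP-D3(BJ)/def2-SVP. At the transition state of the formyl member, N8-C4 is further along than C3-C7. Setting the members side by side, the two members are about the same in the mean share of their change in bond order that the two forming bonds have made and the synchronicity, all at the transition state. Along the path, the transition state is early in both members.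

Where does each step end? The reaction energy in electronic energy between the separate, relaxed molecules of the two sides at ωB97M-V/def2-TZVP//B3LYP-D3(BJ)/def2-SVP in the gas phase for the methyl member, -46.3 kcal/mol, is lower than that for the formyl member, -40.9 kcal/mol.

And the C3-C7 distance at the transition state, does it go along with the barrier in this pair?

In this pair the lower barrier in electronic energy above the separated molecules at ωB97M-V/def2-TZVP//B3LYP-D3(BJ)/def2-SVP in the gas phase goes with the longer C3-C7 distance at the transition state.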